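In `C/[CH:7]=[N:3]/[O:4][C:8](=O)O>>C/[CH:7]=[N+:3](/[O-:4])[C:8](=O)O` the bond to be made is C8-N3 and the bond to be broken is C8-O4. The class of this step gathers steps that start from one molecule, drawn from two public data sets and recomputed alike, in each of which, as here, a carbon-nitrogen bond forms and a carbon-oxygen bond breaks. The sorting looks at the changing bonds and at which of them share an atom, at nothing beyond in the molecule; the members hold up to 10 non-hydrogen atoms. The reactant `C/[CH:7]=[N:3]/[O:4][C:8](=O)O` is the oxime of acetaldehyde, with its oxygen O4 esterified by carbonic acid. C7 bears a methyl group and one hydrogen and is joined by a double bond to N3. N3 has a single bond to O4 and carries no other substituent. O4 is singly bonded in turn to C8, the carbon of the carbonate unit, which also carries a carbonyl oxygen and a hydroxyl group. No atom of the reactant bears a formal charge. At the saddle point, C8, N3 and O4 form a three-membered ring, and C7 lies outside it. The product `C/[CH:7]=[N+:3](/[O-:4])[C:8](=O)O` is a nitrone. Its new C8-N3 bond places the carboxy group on nitrogen and makes C8 the carbon of a carbamic acid unit. N3 now bears a formal positive charge, and O4, with N3 as its one bonding partner, bears a formal negative charge. Barriers from the minimum at the reactant end of the path, in electronic energy, in the gas phase, on geometries optimised at B3LYP-D3(BJ)/def2-SVP. This step's barrier is 45.3 kcal/mol at B3LYP/def2-SVP and 45.0 kcal/mol at B3LYP-D3(BJ)/def2-SVP: it moves by -0.3 kcal/mol. The class's own record, 120 steps computed alike: a median move of -0.8 kcal/mol, eight of ten from -1.8 kcal/mol to -0.2 kcal/mol: this step lies inside that span. The class's median move, -0.8 kcal/mol, is smaller than the allowance, so it is the allowance that counts; for a next step of this class computed alike, add the class's median to its barrier at B3LYP/def2-SVP and allow 1.0 kcal/mol either way for the barrier at B3LYP-D3(BJ)/def2-SVP: of the steps counted, eight of ten or more bear that out. If nothing is added, this step's barrier at B3LYP/def2-SVP is 0.3 kcal/mol off the one at B3LYP-D3(BJ)/def2-SVP; the sum with the median, 44.5 kcal/mol, is 0.5 kcal/mol off, within the allowance; for this one step adding the median widens the miss. The 120 steps counted include this step.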